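At the reactant end of the path, before any bond has started to change, the whole step can be read from its drawn structures: `COc1cccc([C:7]2=[C:9](C(F)(F)F)[CH2:6][N:8]=[N:1][CH2:4]2)c1>>COc1cccc([C:7]([C:9](C(F)(F)F)=[CH2:6])=[CH2:4])c1.[N:8]#[N:1]`.

As drawn, from left to right, this step is a retro-Diels-Alder loss of dinitrogen from a 3,6-dihydropyridazine to a diene.

The reactant `COc1cccc([C:7]2=[C:9](C(F)(F)F)[CH2:6][N:8]=[N:1][CH2:4]2)c1` is a single six-membered ring, and its ring atoms run C7, C9, C6, N8, N1, C4 and back to C7. Two of these atoms are nitrogen, N8 and N1, joined to each other by a double bond. They stand between two methylene carbons: C6 is bonded to N8, and C4 is bonded to N1. The two remaining ring atoms, C7 and C9, are the carbons of the ring's carbon-carbon double bond, and each of them carries a substituent. C7 bears a phenyl ring with a methoxy group meta to the point of attachment. C9 bears the trifluoromethyl group. The two substituents therefore stand on adjacent carbons, and each methylene carbon has one of these substituted carbons as its neighbour: C4 is attached to the aryl-bearing C7, and C6 is attached to the trifluoromethyl-bearing C9. The methylene carbons themselves carry hydrogens alone.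

Two bonds break in this step, and both join carbon to nitrogen: C6-N8 breaks and C4-N1 breaks. No pair of atoms that is unbonded in the reactant becomes bonded in the products. The other four changes keep their atoms and alter the bond order. C6-C9 rises to a double bond, and C7-C4 rises to a double bond. C9-C7 drops to a single bond. N1-N8 rises to a triple bond. The ring opens at two places, so its six atoms end up in two fragments, four carbons and two nitrogens. The four carbons form the open chain C6, C9, C7, C4 of the diene `[CH2:4]=[C:7]([C:9](=[CH2:6])C(F)(F)F)c1cccc(OC)c1`, with a methylene carbon at each end. C9 keeps the trifluoromethyl group and C7 keeps the aryl ring, and these two substituted carbons are now the inner atoms of the chain. The two nitrogen atoms depart as `N#N`, a separate molecule of dinitrogen.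

A bond's progress is the share made of its change in Wiberg bond order from end to end of the path; the energies, electronic, in the gas phase, at B3LYP-D3(BJ)/def2-SVP, count from the minimum at the reactant end of the path. 11.0 kcal/mol is the barrier, -30.7 kcal/mol the reaction energy. The saddle point has C6-N8 at 1.85 Å (bond order 0.56) and C4-N1 at 1.84 Å (bond order 0.57). 41%: so far, on the mean, the two breaking bonds have come at the saddle point; over 274 steps of the class, computed alike, the median is 38%, and the middle eight tenths run from 35% to 41%: this step lies at the upper edge of that span, within a point of its end. Halved at the median of their reaction energies, -31.5 kcal/mol, these steps show a median of 38% at the saddle points of the more downhill half and of 39% in the other half: within a point of each other: in this class the two halves do not part; this step is of the less downhill half. Its class beside two others computed alike, in the order of their median reaction energies; each gives that median and the median of how far the bonds have come at the saddle points: this step's class, 274 steps: -31.5 kcal/mol, 38%; a cycloreversion of a primary ozonide to a carbonyl oxide and a carbonyl compound, 32 steps: -10.1 kcal/mol, 54%; an electrocyclic ring opening of a cyclobutene, 210 steps: -9.5 kcal/mol, 45%. A next step of this step's class has 3 points to allow for around the class's median: eight of ten or more of its steps keep within that. With the geometries unchanged, a better level, ωB97M-V/def2-TZVP, gives this step a reaction energy of -36.4 kcal/mol. At ωB97M-V/def2-TZVP the median reaction energy for this step's class would be about -36 kcal/mol in place of -31.5 kcal/mol.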